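How close can a forecast made from the drawn structures alone come to the barrier and the transition state of this step?

Let us take that patiently. The forecaster saw the structures, the bonds that change and what was asked. It saw no number of the calculation. The reaction as drawn is `S(c1c(C#N)[c:3](nc(n1)-c1ccccc1)[Cl:4])C.[n-:6]1cccn1>>c1[n:6](ncc1)-[c:3]1c(C#N)c(nc(-c2ccccc2)n1)SC.[Cl-:4]`. The drawing shows an attack by an anionic nucleophile on an aromatic carbon that carries a halogen.

Look at the two partners first. The substrate is a six-membered ring with two ring nitrogens. It carries a methylthio group, a phenyl group and a cyano group, and C3 bears Cl4. The pyrazolide is a five-membered ring of two nitrogens and three carbons. Its formal negative charge stands on N6. Two bonds change: C3-N6 forms and C3-Cl4 breaks.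

Now follow the forecaster. It reasoned that C3 was strongly activated. The forecaster argued that the two ring nitrogens and the neighbouring cyano group should take up negative charge. It judged the pyrazolide to be a stabilised anion with its charge spread out. The forecaster thought that chloride should leave a tetrahedral carbon at very little cost. It expected a transition state with the nitrogen well bonded to C3 and with C3-Cl4 stretched beyond its normal length. The forecaster reasoned that the spread of charge should make that state fairly balanced, with C3-N6 long compared with a finished bond. On the energy, it expected the anion to bind strongly against the ring. It thought some of that binding should be given up at the saddle point. The forecaster reasoned that the activated ring should keep this cost down, while the nitrogen should have to pay for localising charge.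

Now the calculation. Energies and geometries were computed with OrbMol v2, which is a neural network potential. The scale is gas-phase electronic energy, from the complex of both partners.

This step has a 6.8 kcal/mol barrier. The blind forecast of 7.0 kcal/mol for the barrier lies 0.2 kcal/mol over the calculated value. Only one starting conformer and arrangement of the partners was followed.

Across the whole step the computation returns a reaction energy that comes to -33.0 kcal/mol between the two end minima, with the products still together as one complex.

Next come the two bonds. Wiberg bond orders and charges were taken from GFN2-xTB.

For the bond to nitrogen, the saddle point shows C3-N6 with a bond order of 0.24 at the saddle point and C3-N6 measuring 2.23 Å in the transition structure. The forecast of 1.93 Å for C3-N6 is 0.30 Å shorter than the calculated value. The product has a C3-N6 length of 1.39 Å at the end of the path.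

For the bond to chlorine, the reactant has C3-Cl4 of length 1.74 Å at the reactant end of the path. The saddle point shows C3-Cl4 with a bond order of 0.95 in the transition state and C3-Cl4 measuring 1.74 Å in the transition state. The forecast of 1.95 Å for C3-Cl4 is 0.21 Å longer than the calculated value. The potential stands in for ωB97M-V in def2-TZVPD. The energy of the saddle point was lowered by three tenths of a kcal/mol, a correction fitted to DFT on similar steps.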